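Student: When somebody quotes the barrier for this cycloaddition, which number do they mean?

Tutor: Start with the drawn structures. The azide `C=CC[N:3]=[N+:7]=[N-:4]` carries an allyl group on N3, while N4 is the free terminal nitrogen and N7 lies between them. The alkyne `C[C:2]#[C:8]Br` has a methyl group on C2 and a bromine on C8. In the product `C=CC[n:3]1[n:7][n:4][c:8](Br)[c:2]1C` the bonds N3-C2 and N4-C8 are new, and a five-membered ring has closed.

The forecaster reasoned that both partners would have to bend on the way to the saddle point. It thought that an alkyne with two substituents should cost extra distortion, and that the bromine should give some electronic help. The forecaster expected a large release of energy, since two new single bonds and a triazole ring would replace a triple bond and the azide's pi system.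

Now an energy is needed, and with it a convention: the level is ωB97M-V/def2-TZVP//B3LYP-D3(BJ)/def2-SVP in the gas phase and the energies are given in electronic energy, unless something else is named; a barrier is counted from the separated molecules. For the saddle point the calculation finds a barrier of 20.6 kcal/mol in electronic energy above the separated molecules at ωB97M-V/def2-TZVP//B3LYP-D3(BJ)/def2-SVP in the gas phase. The blind forecast of 26.0 kcal/mol for the barrier in electronic energy above the separated molecules at ωB97M-V/def2-TZVP//B3LYP-D3(BJ)/def2-SVP in the gas phase came out 5.4 kcal/mol too high. The products lie at a reaction energy of -78.9 kcal/mol in electronic energy between the separate, relaxed molecules of the two sides at ωB97M-V/def2-TZVP//B3LYP-D3(BJ)/def2-SVP in the gas phase. On that second quantity, the blind forecast of -60.0 kcal/mol for the reaction energy in electronic energy between the separate, relaxed molecules of the two sides at ωB97M-V/def2-TZVP//B3LYP-D3(BJ)/def2-SVP in the gas phase came out 18.9 kcal/mol too high.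

Next, change the kind of energy and keep the zero. Going from electronic energy to electronic energy with zero-point energy at B3LYP-D3(BJ)/def2-SVP in the gas phase moves the barrier, counted from the separated molecules, by 0.8 kcal/mol, which counts as about the same. For the enthalpy, going from electronic energy to enthalpy at B3LYP-D3(BJ)/def2-SVP in the gas phase moves the barrier, counted from the separated molecules, by 0.3 kcal/mol, which counts as about the same. The free energy is another matter, and the same saddle point then has a barrier of 33.5 kcal/mol in free energy (harmonic, 1 atm) above the separated molecules at ωB97M-V/def2-TZVP//B3LYP-D3(BJ)/def2-SVP in the gas phase. Soft vibrations can be handled differently. In the treatment after Grimme each vibration's entropy is placed between that of a harmonic oscillator and that of a free rotor, closer to the rotor the softer the vibration, while zero-point energy and enthalpy stay harmonic. With it the result is a barrier of 33.8 kcal/mol in free energy (low modes after Grimme, 1 atm) above the separated molecules at ωB97M-V/def2-TZVP//B3LYP-D3(BJ)/def2-SVP in the gas phase. Changing the standard state as well leads to a barrier of 31.9 kcal/mol in free energy (low modes after Grimme, 1 M) above the separated molecules at ωB97M-V/def2-TZVP//B3LYP-D3(BJ)/def2-SVP in the gas phase.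

Last, the starting point of the count. The two molecules form a complex, and from there the climb comes out as a barrier of 24.2 kcal/mol in electronic energy above the complex of the two partners at ωB97M-V/def2-TZVP//B3LYP-D3(BJ)/def2-SVP in the gas phase. In free energy the same zero yields a barrier of 28.2 kcal/mol in free energy (harmonic, 1 atm) above the complex of the two partners at ωB97M-V/def2-TZVP//B3LYP-D3(BJ)/def2-SVP in the gas phase. At the level of the geometry, counted from the complex of the two partners the barrier in electronic energy at B3LYP-D3(BJ)/def2-SVP in the gas phase is 5.3 kcal/mol higher than counted from the separated molecules. The depth of the complex is no sharp number here: in a double-zeta basis close partners borrow each other's basis functions, and that lowers both the complex and the transition state by a few kcal/mol against the separated molecules.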